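The step is drawn here: `[Pd+:5]([c:1]1n(c(C(NCc2ccncc2OCC(F)(F)F)=O)c2CCC(Cc21)(C)C)C)(<-[P:3](C)(C)C)<-[OH:4][B-:2]([c:6]1sccc1)(O)O>>[Pd:5]([c:1]1c2CC(C)(CCc2c(C(=O)NCc2ccncc2OCC(F)(F)F)n1C)C)(<-[P:3](C)(C)C)([c:6]1cccs1)<-[OH:4][B:2](O)O`. At the far end of the structure, a pyridine ring bears a trifluoroethoxy group on the carbon beside its methylene link. That methylene leads through an amide to a pyrrole ring, which has a methyl group on nitrogen and a fused carbon ring with a dimethyl-substituted carbon. The pyrrole carbon C1 holds Pd5, which also carries P3 and O4. P3 belongs to trimethylphosphine. O4 links the metal to B2, which also holds a pair of hydroxyl groups and C6, the thienyl carbon beside sulfur. The drawing leaves it out, but C6 bridges B2 and Pd5 from the start. The step is the transmetalation of an aryl boronate to palladium. C6 leaves B2 for Pd5. The energies and coordinates were computed with OrbMol v2, which is a neural network potential.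

The forecaster, working from the drawing alone, took palladium for a cationic centre whose vacant site opposite the phosphine already held the thienyl carbon loosely, leaving little reorganisation to do. The anionic, tetrahedral boron made the carbon–boron bond long, polarised and nucleophilic, and the electron-rich thienyl ring seemed a very good migrating group. The step therefore looked like an electrophilic substitution at the ipso carbon, with the ring tilting and boron moving towards trigonal geometry while the oxygen stayed as a bridge. The forecaster judged that the strain of the ring through palladium, oxygen, boron and carbon, together with the cost of stretching the carbon–boron bond, would set a modest barrier. A strong palladium–carbon bond replacing a weak carbon–boron bond, and the loss of charge separation, argued for a clearly exothermic step. The thienyl carbon lying opposite the phosphine and the strong ion pairing at the start counted mildly against it. The saddle point was placed early to central.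

The potential mimics ωB97M-V with def2-TZVPD. Every figure that follows comes from that source. The scale is gas-phase electronic energy, from the first minimum. The calculation finds a 10.6 kcal/mol barrier. The path began from one starting conformer. On the barrier the forecaster offered 9.0 kcal/mol, which is 1.6 kcal/mol too low. The end lies 6.5 kcal/mol below the start, which leaves 17.1 kcal/mol for the reverse step. For the end minus the start the guess was -16.0 kcal/mol, 9.5 kcal/mol too low. Pd5-C6 is 2.34 Å at the outset, 2.12 Å at the top and 2.05 Å at the finish. The guess of 2.25 Å for the forming bond at the saddle point came out 0.13 Å too long. C6-B2 goes from 1.65 Å at the outset to 2.05 Å at the top. The guess for the breaking bond at the transition state, 1.88 Å, ended up 0.17 Å too short. At the top C6 stands opposite P3, and O4 opposite C1. The remaining distances and angles complete the picture. The angle C6-Pd5-O4 goes from 66° through 77° at the top to 91°. At the outset B2-O4 is 1.56 Å, at the top 1.48 Å, at the finish 1.40 Å, and at the outset Pd5-P3 is 2.23 Å, at the top 2.28 Å, at the finish 2.33 Å. Pd5-C1 passes from 1.98 Å at the outset to 1.97 Å at the top and to 1.97 Å at the finish, and the angle C1-Pd5-O4 passes from 172° at the outset to 169° at the top and to 175° at the finish. Only this step of the coupling was computed, starting from the bound boronate.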